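I start with what the forecaster could see. It had the drawn structures, the list of changing bonds, the level and the medium. It had no number from any calculation. I put myself in the same seat and read the structures.

The reactant is `C/[C:1]([C:7](=[O:5])[OH:2])=[C:6](/C)N`. C1 carries a methyl group and the acid carbon C7. C7 holds the carbonyl oxygen O5 and the hydroxyl oxygen O2. C6 carries a methyl group and the amino group. The product is `C[C:1](=[C:7]=[O:5])[C@:6](C)(N)[OH:2]`. Now O2 sits on C6, still with its hydrogen. So C6-O2 forms. C7-O2 breaks. C1-C6 drops to a single bond. C7-C1 rises to a double bond. The reacting atoms C1, C7, O2 and C6 close a ring of four atoms at the transition state. That is all the drawing tells me.

Now the forecast. The forecaster reasoned that a hydroxyl shift through a four-membered ring should be costly. It thought that much of the bond reorganization would have to happen before the new bond pays anything back. It also expected the amino group on C6 to ease the shift, since the nitrogen lone pair could push density toward C1. The forecaster pictured the growing ketene as able to take up that density. Even so, it expected a high barrier. The forecaster judged the product to be less stable than the reactant. From that it inferred that the transition state should look like the product. The new bond to C6 was expected to be rather short already. The old bond to C7 was expected to be substantially stretched, and it should be the longer of the two.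

I commit to that picture and turn to the calculation. Geometry comes before energy. The saddle point found by the calculation carries a single imaginary frequency of 385i cm-1. In that mode C6-O2 makes up 60% of the stretching of the two forming and breaking bonds in the imaginary mode, and C7-O2 makes up 40% of the stretching of the two forming and breaking bonds in the imaginary mode. So the motion is the oxygen moving between its two carbons. As for the course, the path runs in one stage. On timing, along the path C6-O2 and C7-O2 change together.

Next the distances. The calculation gives C7-O2 measuring 1.37 Å at the reactant end of the path. It also gives C6-O2 measuring 1.44 Å at the product end of the path. Those are the two ordinary bonds of O2, one at each end. Between them, C7-O2 at the transition state, 1.68 Å, is shorter than C6-O2, 1.87 Å.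

How far has each bond gone? A word on terms: by bond order is meant the Wiberg bond order in the IAO basis, by charge the IAO charge, at B3LYP-D3(BJ)/def2-SVP. The calculation gives a bond order of 0.43 for C6-O2 at the transition state and a bond order of 0.56 for C7-O2. On progress, the two forming and breaking bonds have made 47% of their change in bond order on average. The carbon frame is next. I find a bond order of 1.02 for C1-C6 and a bond order of 1.47 for C7-C1. The carbonyl shows a bond order of 1.78 for C7-O5.

Then the charges, where the forecaster's push of density would show. On C6 the calculation gives a charge of 0.17 e on C6 at the reactant end of the path and then a charge of 0.33 e on C6 at the transition state. On O2 it gives a charge of -0.50 e on O2 at the reactant end of the path and then a charge of -0.53 e on O2 at the transition state.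

Now I need energies. The convention: the level is ωB97M-V/def2-TZVP//B3LYP-D3(BJ)/def2-SVP in the gas phase and the energies are given in electronic energy, unless something else is named; a barrier is counted from the minimum at the reactant end of the path. The calculation gives a barrier of 51.4 kcal/mol in electronic energy above the minimum at the reactant end of the path at ωB97M-V/def2-TZVP//B3LYP-D3(BJ)/def2-SVP in the gas phase. Does the functional matter? According to the calculation, on this one geometry the barrier in electronic energy above the minimum at the reactant end of the path in the gas phase comes to 51.8 kcal/mol at B3LYP-D3(BJ)/def2-SVP, 55.2 kcal/mol at M06-2X/def2-TZVP and 51.4 kcal/mol at ωB97M-V/def2-TZVP. Across the whole step the calculation gives a reaction energy of 27.7 kcal/mol in electronic energy between the minima at the two ends of the path at ωB97M-V/def2-TZVP//B3LYP-D3(BJ)/def2-SVP in the gas phase.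

I go through the guesses one at a time. On the height: the blind forecast of 48.0 kcal/mol for the barrier in electronic energy above the minimum at the reactant end of the path at ωB97M-V/def2-TZVP//B3LYP-D3(BJ)/def2-SVP in the gas phase came out 3.4 kcal/mol too low. On the new bond: the blind forecast of 1.80 Å for C6-O2 at the transition state came out 0.07 Å too short, which counts as a hit. On the old bond: the forecast of 1.90 Å for C7-O2 came out 0.22 Å too long. On where the saddle point lies: the blind forecast that the transition state would be late does not hold: the saddle point is central.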